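Start with what is drawn: `CC(=O)[CH:4]=[N+:3]=[N-:7].CC(C)(C)OC[C:5]#[CH:1]>>CC(=O)[C@H:4]1[N:3]=[N:7][C:5](COC(C)(C)C)=[CH:1]1`. The acetyl group sits right on C4, the diazo carbon, and C4 is an atom that gains a bond. The alkyne carries its tert-butyl ether on the carbon next to C5, while C1 carries only hydrogen. C4-C1 forms and N7-C5 forms, so a ring of five atoms closes. The second member changes that one group: `C[CH:4]=[N+:3]=[N-:7]` has a methyl group on C4 and meets the same alkyne, `C#CCOC(C)(C)C`.

From the structures one would expect the alkyne to act mainly as the acceptor of electrons from the diazo compound. The forecaster reasoned that a methyl group would make C4 more nucleophilic and shrink the orbital gap. The forecaster argued that an acetyl group would take electron density away from C4 and make that match worse. It reasoned that the acetyl group would stabilize the starting diazo compound and that part of this stabilization would be given up as C4 bonds to C1. The forecaster expected both effects to point the same way and the methyl member to have the lower barrier by a clear margin.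

Unless something else is named, barriers are counted from the separated molecules and given in electronic energy, in the gas phase, at ωB97M-V/def2-TZVP//B3LYP-D3(BJ)/def2-SVP. On the order of the two members, the blind forecast that the methyl member would have the lower barrier holds: the barrier in electronic energy above the separated molecules at ωB97M-V/def2-TZVP//B3LYP-D3(BJ)/def2-SVP in the gas phase for the acetyl member, 16.4 kcal/mol, is higher than that for the methyl member, 12.4 kcal/mol. The blind forecast of 3.5 kcal/mol for the gap by which the methyl member would lie below the other, both barriers taken in electronic energy above the separated molecules at ωB97M-V/def2-TZVP//B3LYP-D3(BJ)/def2-SVP in the gas phase, came out 0.5 kcal/mol too small, which counts as a hit. From acetyl to methyl on C4, the barrier in electronic energy above the separated molecules at ωB97M-V/def2-TZVP//B3LYP-D3(BJ)/def2-SVP in the gas phase of the methyl member lies 4.0 kcal/mol below that of the acetyl member.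

Now the transition states, where the reacting atoms form a ring of five atoms in both members. By bond order is meant the Wiberg bond order in the IAO basis, by charge the IAO charge, at B3LYP-D3(BJ)/def2-SVP. The transition state is early in both members. The group stands on C4. The bond to ask about is C4-C1, the new bond at that carbon. C4-C1 at the transition state of the acetyl member, 2.19 Å, is shorter than that bond at the transition state of the methyl member, 2.23 Å. Then comes the other new bond, at the nitrogen end of the diazo unit. N7-C5 at the transition state of the methyl member, 2.41 Å, is longer than that bond at the transition state of the acetyl member, 2.29 Å.

C4 and N7 are the two atoms of the diazo unit that take on new bonds. On C4, the charge on C4 at the transition state of the methyl member, -0.12 e, is more positive than that at the transition state of the acetyl member, -0.16 e. On N7, the charge on N7 at the transition state of the acetyl member, -0.08 e, is more positive than that at the transition state of the methyl member, -0.12 e. At the alkyne end, the two members are about the same in the charge on C1 and the charge on C5, all at the transition state.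

Does the N7-C5 distance at the transition state go along with the barrier in this pair?

In this pair the lower barrier in electronic energy above the separated molecules at ωB97M-V/def2-TZVP//B3LYP-D3(BJ)/def2-SVP in the gas phase goes with the longer N7-C5 distance at the transition state.

Now the products. The acetyl member ends at `CC(=O)[C@@H]1C=C(COC(C)(C)C)N=N1`, and the methyl member ends at `C[C@H]1C=C(COC(C)(C)C)N=N1`. For the whole step, the reaction energy in electronic energy between the separate, relaxed molecules of the two sides at ωB97M-V/def2-TZVP//B3LYP-D3(BJ)/def2-SVP in the gas phase for the acetyl member, -51.3 kcal/mol, is higher than that for the methyl member, -61.8 kcal/mol. Finally, for the method used on the geometries, the barrier in electronic energy above the separated molecules at B3LYP-D3(BJ)/def2-SVP in the gas phase for the methyl member, 9.2 kcal/mol, is lower than that for the acetyl member, 12.9 kcal/mol.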